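`[H]/N=C(/[CH:6]=[O:4])[C:8](O)([OH:3])[C:2](N)=O`

Two bonds have to be made, C6-C2 and O4-H3, and two have to be given up: C8-C2 breaks and O3-H3 breaks. In the reactant `[H]/N=C(/[CH:6]=[O:4])[C:8](O)([OH:3])[C:2](N)=O` the carbon C8 carries two hydroxyl groups and the amide carbon C2, and it is joined through the imine carbon to the aldehyde carbon C6. The amide group leaves C8 and arrives at C6, while H3 passes from the hydroxyl oxygen O3 to the aldehyde oxygen O4. As drawn, C8-O3 rises to a double bond, and C6-O4 drops to a single bond. The product `[H]/N=C(/[CH:6]([OH:4])[C:2](N)=O)[C:8](O)=[O:3]` therefore holds a carboxylic acid group at C8 and a secondary alcohol at C6 that bears the amide group. At the saddle point the reacting atoms form a ring of six atoms. The imine carbon between C6 and C8 keeps all its neighbours throughout.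

The saddle point and the minima on both sides were optimised at B3LYP-D3(BJ)/def2-SVP, and every other level enters as a single point on those structures. What is open is a matter of numbers. How high is the climb to this saddle point? By how much does that height differ when the energy is evaluated at another level? As to conventions, barriers are counted from the minimum at the reactant end of the path; unless something else is named they are given in electronic energy, in the gas phase, at B3LYP-D3(BJ)/def2-SVP.

The shifts come before the heights. With the same basis set and the dispersion term left out, going from B3LYP-D3(BJ)/def2-SVP to B3LYP/def2-SVP//B3LYP-D3(BJ)/def2-SVP, in electronic energy in the gas phase, raises the barrier, counted from the minimum at the reactant end of the path, by 1.3 kcal/mol. For the remaining level, going from B3LYP-D3(BJ)/def2-SVP to ωB97M-V/def2-TZVP//B3LYP-D3(BJ)/def2-SVP, in electronic energy in the gas phase, raises the barrier, counted from the minimum at the reactant end of the path, by 8.1 kcal/mol.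

Now the barriers themselves, in the same order of levels. For the migration of the amide group coupled to the transfer of H3, keeping the structures of the saddle point and of the minima on both sides as B3LYP-D3(BJ)/def2-SVP gave them, the barrier in electronic energy above the minimum at the reactant end of the path in the gas phase is 46.5 kcal/mol at B3LYP-D3(BJ)/def2-SVP, 47.7 kcal/mol at B3LYP/def2-SVP and 54.6 kcal/mol at ωB97M-V/def2-TZVP.

The energy difference between reactant and product is the remaining quantity. At the geometry's own level the step has a reaction energy of -10.5 kcal/mol in electronic energy between the minima at the two ends of the path at B3LYP-D3(BJ)/def2-SVP in the gas phase. The single points on the two minima yield a reaction energy of -10.7 kcal/mol in electronic energy between the minima at the two ends of the path at B3LYP/def2-SVP//B3LYP-D3(BJ)/def2-SVP in the gas phase. The last evaluation assigns the step a reaction energy of -11.6 kcal/mol in electronic energy between the minima at the two ends of the path at ωB97M-V/def2-TZVP//B3LYP-D3(BJ)/def2-SVP in the gas phase.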